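Let us begin with what the board shows us. We draw `CC(C)(C)[C:8]#[N+:1][N-:3]C` on the left and `FC(F)(F)[C:4]#[CH:5]` on the right. On the left, a chain of three atoms runs C8, N1, N3. C8 carries a tert-butyl group, N3 carries a methyl group, and N1 in the middle carries no group of its own. As drawn, N1 has a formal positive charge and N3 a formal negative one. On the right, C4 and C5 share a triple bond, C4 carries a trifluoromethyl group and C5 carries a hydrogen. Each molecule offers two reacting ends, so the ends can meet in two ways.

We pair them one way: C8 meets C5 and N3 meets C4, as in `CC(C)(C)[C:8]#[N+:1][N-:3]C.FC(F)(F)[C:4]#[CH:5]>>CC(C)(C)[c:8]1[n:1][n:3](C)[c:4](C(F)(F)F)[cH:5]1`. That gives `C[n:3]1[n:1][c:8](C(C)(C)C)[cH:5][c:4]1C(F)(F)F`. Here the carbon with the trifluoromethyl group ends up bonded to N3, and we call this the substituted carbon at nitrogen path. We pair them the other way: C8 meets C4 and N3 meets C5, as in `CC(C)(C)[C:8]#[N+:1][N-:3]C.FC(F)(F)[C:4]#[CH:5]>>CC(C)(C)[c:8]1[n:1][n:3](C)[cH:5][c:4]1C(F)(F)F`. That gives `C[n:3]1[cH:5][c:4](C(F)(F)F)[c:8](C(C)(C)C)[n:1]1`. Here the carbon with the trifluoromethyl group ends up bonded to C8, and we call this the substituted carbon at carbon path. Each product holds a ring of five atoms: C8, N1, N3, C4 and C5. The starting molecules and the ring atoms are shared, and the one thing that changes is which carbon meets which end.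

A forecaster looked at these drawings with no numbers at hand. The forecaster reasoned that the trifluoromethyl group would pull electron density out of the triple bond. It reasoned that the filled orbital of the left molecule would have its largest lobe on C8. It reasoned that the empty orbital of the triple bond would have its largest lobe on C5. The best orbital match should then join C8 to C5 and N3 to C4. The forecaster argued that this pairing would keep the tert-butyl group on C8 apart from the trifluoromethyl group on C4. The rival pairing would make those two groups neighbours in the ring. The forecaster expected that the substituted carbon at nitrogen path would have the lower barrier.

Unless the sentence names something else, read every energy as electronic energy at ωB97M-V/def2-TZVP on geometries from B3LYP-D3(BJ)/def2-SVP in the gas phase and every barrier as measured from the separated molecules. The blind forecast that the substituted carbon at nitrogen path would have the lower barrier does not hold: the barrier in electronic energy above the separated molecules at ωB97M-V/def2-TZVP//B3LYP-D3(BJ)/def2-SVP in the gas phase on the substituted carbon at carbon path, 0.5 kcal/mol, and that on the substituted carbon at nitrogen path, 1.5 kcal/mol, are about the same.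

On the gap between the two saddle points, the barrier in electronic energy above the separated molecules at ωB97M-V/def2-TZVP//B3LYP-D3(BJ)/def2-SVP in the gas phase of the substituted carbon at nitrogen path and that of the substituted carbon at carbon path lie 0.9 kcal/mol apart, which counts as about the same. With those two values on the board, the substituted carbon at carbon path and the substituted carbon at nitrogen path lie too close to name a winner.

What do the two saddle points look like? For what comes next, the charges are IAO charges and the bond orders are of Wiberg's kind, in the IAO basis, at B3LYP-D3(BJ)/def2-SVP. As for the place on the path, the transition state is early in both paths. How far have the new bonds come on each path? At the transition state of the substituted carbon at nitrogen path, C8-C5 and N3-C4 are about equally far along, and N3-C5 and C8-C4 are about equally far along at the transition state of the substituted carbon at carbon path. Across the two saddle points, the two paths are about the same in the mean share of their change in bond order that the two forming bonds have made, the charge on C8, the charge on N3 and the synchronicity, all at the transition state.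

How do the charges sit on the two carbons of the former triple bond? The substituted carbon at carbon path shows a charge of -0.15 e on C4 at the transition state of the substituted carbon at carbon path and a charge of -0.15 e on C5. The substituted carbon at nitrogen path shows a charge of -0.10 e on C4 at the transition state of the substituted carbon at nitrogen path and a charge of -0.19 e on C5.

And what of the two products on the board? The reaction energy in electronic energy between the separate, relaxed molecules of the two sides at ωB97M-V/def2-TZVP//B3LYP-D3(BJ)/def2-SVP in the gas phase on the substituted carbon at carbon path, -120.7 kcal/mol, is lower than that on the substituted carbon at nitrogen path, -119.4 kcal/mol. We finish with a second reading of the two barriers: the barrier in electronic energy above the separated molecules at B3LYP-D3(BJ)/def2-SVP in the gas phase on the substituted carbon at nitrogen path, -2.3 kcal/mol, is higher than that on the substituted carbon at carbon path, -3.6 kcal/mol.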